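In `CC[C@:7]1(C)[CH2:2][CH:4]=[N:1]1>>CC/[C:7](C)=[N:1]\[CH:4]=[CH2:2]` one bond has to break, C2-C7, and no new pair of atoms has to be joined. The remaining changes are changes of bond type along the chain that stays. C2-C4 rises to a double bond. N1-C7 rises to a double bond. C4-N1 drops to a single bond.

The reactant as drawn has a four-membered ring holding one nitrogen atom. C7 bears a methyl group and an ethyl group. In the product the chain runs from C2 through C4 and N1 to C7, and those two groups stay on C7. As drawn, from left to right, this step is a four-electron ring opening of a 1-azetine.

How high is the saddle point between these two structures? Is "the barrier" one number, or does it depend on the kind of energy quoted? And where does the step end?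

The electronic energy comes first. For this text, unless something else is named, an energy here is an electronic energy at ωB97M-V/def2-TZVP on geometries from B3LYP-D3(BJ)/def2-SVP in the gas phase, and a barrier is counted from the reactant at its lowest located minimum. The calculation gives the step a 37.6 kcal/mol barrier in electronic energy above the reactant at its lowest located minimum at ωB97M-V/def2-TZVP//B3LYP-D3(BJ)/def2-SVP in the gas phase.

What happens once the vibrations are counted? Zero-point energy is the vibrational energy that a molecule keeps even in its lowest vibrational state. Counting it, the saddle point stands at a 35.6 kcal/mol barrier in electronic energy with zero-point energy above the reactant at its lowest located minimum at ωB97M-V/def2-TZVP//B3LYP-D3(BJ)/def2-SVP in the gas phase.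

Does the thermal energy of the molecule shift that value? The next entry for this saddle point is a 35.7 kcal/mol barrier in enthalpy above the reactant at its lowest located minimum at ωB97M-V/def2-TZVP//B3LYP-D3(BJ)/def2-SVP in the gas phase.

What number appears when the barrier is quoted as a free energy? The same saddle point now carries a 35.2 kcal/mol barrier in free energy (harmonic, 1 atm) above the reactant at its lowest located minimum at ωB97M-V/def2-TZVP//B3LYP-D3(BJ)/def2-SVP in the gas phase.

How much hangs on the treatment of the low modes? Treated in that way, the step has a 35.3 kcal/mol barrier in free energy (low modes after Grimme, 1 atm) above the reactant at its lowest located minimum at ωB97M-V/def2-TZVP//B3LYP-D3(BJ)/def2-SVP in the gas phase.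

One choice remains, the standard state. With the harmonic treatment, the step shows a 35.2 kcal/mol barrier in free energy (harmonic, 1 M) above the reactant at its lowest located minimum at ωB97M-V/def2-TZVP//B3LYP-D3(BJ)/def2-SVP in the gas phase. With the treatment of the low modes, it shows a 35.3 kcal/mol barrier in free energy (low modes after Grimme, 1 M) above the reactant at its lowest located minimum at ωB97M-V/def2-TZVP//B3LYP-D3(BJ)/def2-SVP in the gas phase.

Now the open chain at the far end of the path, `C=C/N=C(/C)CC`. The step ends with a reaction energy of -3.7 kcal/mol in electronic energy between the minima at the two ends of the path at ωB97M-V/def2-TZVP//B3LYP-D3(BJ)/def2-SVP in the gas phase. It also has a reaction energy of -8.5 kcal/mol in electronic energy between the minima at the two ends of the path at B3LYP-D3(BJ)/def2-SVP in the gas phase.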